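Which bonds change between the named atoms in `[BH3-:1][NH3+:6].FC(F)(F)/[N:3]=[CH:7]/c1ccccc1>>[BH2:1][NH2:6].FC(F)(F)[NH:3][CH2:7]c1ccccc1`, and what barrier does this step carry?

In the amine borane `[BH3-:1][NH3+:6]`, B1 carries H1 and two other hydrogens and is bonded to N6, which carries H6 and two other hydrogens. As drawn, B1 has a formal negative charge and N6 a formal positive one, and the molecule is neutral overall. In the imine `FC(F)(F)/[N:3]=[CH:7]/c1ccccc1`, N3 carries a trifluoromethyl group and no hydrogen, and the neighbouring C7 carries a phenyl ring and one hydrogen. A double bond joins N3 and C7, and neither atom bears a formal charge. As drawn, from left to right, this step is a transfer of two hydrogens from an amine borane to an imine.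

The two hydrogens in question are H6, on N6, and H1, on B1. H6 goes to N3: H6-N6 breaks and the new bond H6-N3 forms. H1 goes to C7: B1-H1 breaks and the new bond H1-C7 forms. C7-N3 drops to a single bond. The three fluorines on the carbon attached to N3 and the six-membered phenyl ring take part in none of the changing bonds as drawn.

New in the product `FC(F)(F)[NH:3][CH2:7]c1ccccc1` are the N-H bond at N3, which now bears the former H6 as well as the trifluoromethyl group, and a second hydrogen at C7, which now bears the former H1 as well as its original hydrogen and the phenyl ring. In the other product, `[BH2:1][NH2:6]`, B1 and N6 each keep two hydrogens and neither has a formal charge.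

On geometries from B3LYP-D3(BJ)/def2-SVP throughout: electronic energies in the gas phase, with barriers from the complex of the two partners. From the separated molecules this step's barrier at B3LYP-D3(BJ)/def2-SVP reads 1.5 kcal/mol; they first bind to a complex 11.0 kcal/mol below them, and from that complex the barriers here are counted. The depth of the complex is no sharp number here: in a double-zeta basis close partners borrow each other's basis functions, and that lowers both the complex and the transition state by a few kcal/mol against the separated molecules. This step's barrier reads 12.5 kcal/mol at B3LYP-D3(BJ)/def2-SVP and 14.6 kcal/mol at B3LYP-D3(BJ)/def2-TZVP, a move by +2.1 kcal/mol. For that change the class's median is +1.9 kcal/mol over 55 steps computed alike; eight of ten lie between +1.0 kcal/mol and +2.6 kcal/mol; this step lies inside that span. For a next step of this class computed alike: add the class's median to the barrier at B3LYP-D3(BJ)/def2-SVP and allow for 0.9 kcal/mol: in eight of ten or more of these steps the sum lay that near the barrier at B3LYP-D3(BJ)/def2-TZVP. On this step itself 12.5 kcal/mol with the median added gives 14.4 kcal/mol, 0.2 kcal/mol from the 14.6 kcal/mol at B3LYP-D3(BJ)/def2-TZVP: within that allowance; without the median added the miss is 2.1 kcal/mol; this step is one of the 55 steps counted.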